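In the amine `C[N:7](C)[C:6](C)(C)C`, N7 carries two methyl groups and C6, and C6 is the carbon of a tert-butyl group, bearing three methyl groups. N7 has no hydrogen on it. In the aldehyde `C[CH:3]=[O:2]`, C3 carries one methyl group and one hydrogen and is joined to O2 by a double bond. The reaction as drawn is `C[N:7](C)[C:6](C)(C)C.C[CH:3]=[O:2]>>C[C@H:3]([O:2][C:6](C)(C)C)[N:7](C)C`. On the right-hand side, C3 carries its methyl group, its hydrogen, O2 and N7, while O2 links C3 to C6. The tert-butyl group has thus passed from N7 to O2, and N7, with its two methyl groups, has become a substituent on C3.

Comparing the two sides, two bonds must form, N7-C3 and C6-O2, and one must break, C6-N7. C3-O2 drops to a single bond. The reacting atoms N7, C3, O2 and C6 form a ring of four atoms at the transition state. Three questions are open. Where along the path does the transition state lie? How high does it stand? And do the bonds change together, or one after the other?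

Answering these requires the three distances N7-C3, C6-O2 and C6-N7, each with its bond order. The bond orders are of Wiberg's kind, in the IAO basis. What follows is electronic energy at B3LYP-D3(BJ)/def2-SVP in the gas phase wherever nothing else is named, with each barrier counted from the complex of the two partners.

The first place to look is the pair N7 and C3, which the drawn reactants leave unbonded, and then the pair C6 and O2. 1% into the stretch of the path in which the bonds change, the electronic energy at B3LYP-D3(BJ)/def2-SVP in the gas phase stands at 5.9 kcal/mol above the complex of the two partners; N7-C3 is 2.29 Å long (bond order 0.17), C6-O2 is 3.07 Å long (0.00), C6-N7 is 1.51 Å long (0.94).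

The next place to look is the top of the climb. The transition state comes at 65% of the stretch of the path in which the bonds change, and judged by how far the bond changes have come, the transition state is late. The atom to watch there is C6, bonded to N7 in the amine and to O2 on the right-hand side of the reaction. 65% into the stretch of the path in which the bonds change, the electronic energy at B3LYP-D3(BJ)/def2-SVP in the gas phase stands at 56.6 kcal/mol above the complex of the two partners; N7-C3 is 1.51 Å long (bond order 0.86), C6-O2 is 2.42 Å long (0.27), C6-N7 is 2.40 Å long (0.30). The calculation gives this saddle point a barrier in electronic energy above the complex of the two partners at B3LYP-D3(BJ)/def2-SVP in the gas phase that comes to 56.6 kcal/mol. Beside it stands a barrier in electronic energy above the complex of the two partners at ωB97M-V/def2-TZVP//B3LYP-D3(BJ)/def2-SVP in the gas phase that comes to 61.9 kcal/mol.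

In what sequence do the bonds change? For the two new bonds, along the path N7-C3 changes before C6-O2. Turning to the two bonds at C6, along the path C6-O2 lags behind C6-N7. Placed on the path, N7-C3 is half changed at 28% of the stretch of the path in which the bonds change; C6-N7 is half changed at 53% of that stretch; and C6-O2 is half changed at 77% of that stretch.

Attention now passes to the pair C6 and O2 and to what remains between C6 and N7, at the close of the stretch in which the bonds change. 100% into the stretch of the path in which the bonds change, the electronic energy at B3LYP-D3(BJ)/def2-SVP in the gas phase stands at 26.3 kcal/mol above the complex of the two partners; N7-C3 is 1.44 Å long (bond order 0.98), C6-O2 is 1.73 Å long (0.79), C6-N7 is 2.67 Å long (0.01). The point at 100% of that stretch is not the path's end: its energy stands 34.5 kcal/mol above the minimum at the product end of the path. The path as a whole has a -8.2 kcal/mol reaction energy in electronic energy between the minima at the two ends of the path at B3LYP-D3(BJ)/def2-SVP in the gas phase.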